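`C[C:1](=[O:2])[O:4][CH2:6][CH2:3]OC(=O)C(F)(F)F`

C3 carries H3 and a trifluoroacetoxy group, and its neighbour C6 carries the acetate oxygen O4. C1 is the acetyl carbon: it bears a methyl group, the carbonyl oxygen O2 and the ester oxygen O4. The reactant is `C[C:1](=[O:2])[O:4][CH2:6][CH2:3]OC(=O)C(F)(F)F`, and nothing in the drawn structures bears a formal charge. Reading the changes straight off the drawings: H3-O2 forms, H3-C3 breaks and C6-O4 breaks. C3-C6 rises to a double bond, O4-C1 rises to a double bond, and C1-O2 drops to a single bond. The reacting atoms O2, H3, C3, C6, O4 and C1 form a ring of six atoms at the transition state. The acid `CC(=O)O` leaves and `C=COC(=O)C(F)(F)F` remains.

Now what one would expect from the structures alone. The forecaster pictured O2 reaching back to pluck H3 from C3 as C6-O4 stretched. The forecaster reasoned that the trifluoroacetoxy group on C3 should make H3 more acidic and help the hydrogen shift. It also thought the oxygen on C3 would stabilize the developing double bond in the product. The same group should slightly resist the C6-O4 cleavage, since a partial positive charge would build up at C6. The forecaster concluded that these effects would roughly cancel and that the barrier should lie close to that of a simple alkyl acetate. The forecaster judged that C6-O4 should change before H3-C3, because O4 should hold the departing electron density well and H3 should move only once O2 had become basic enough. It thought the acidifying group on C3 would narrow that gap and would leave it in place. The forecaster judged that a product set not greatly downhill should put the transition state near the middle of the path. The forecaster expected a single concerted stage with no intermediate.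

Time for numbers, and the convention for them: unless something else is named, an energy here is an electronic energy at B3LYP-D3(BJ)/def2-SVP in the gas phase, and a barrier is counted from the minimum at the reactant end of the path. For the bonds, charges are IAO charges and bond orders are Wiberg bond orders in the IAO basis.

Three bonds are worth following along the path: H3-O2, H3-C3 and C6-O4. Start near the reactant end of the stretch.

At 2% of the stretch of the path in which the bonds change the electronic energy at B3LYP-D3(BJ)/def2-SVP in the gas phase is 17.6 kcal/mol above the minimum at the reactant end of the path, with H3-O2 at 1.76 Å (bond order 0.05), H3-C3 at 1.09 Å (0.87), C6-O4 at 1.53 Å (0.89).

Next question: where along the stretch is the top of the climb? The transition state comes at 44% of the stretch of the path in which the bonds change. Looking at the hydrogen in flight between C3 and O2 there, at the transition state, H3-C3 and H3-O2 are about equally far along.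

Now the height of that saddle point. The calculation gives a barrier in electronic energy above the minimum at the reactant end of the path at B3LYP-D3(BJ)/def2-SVP in the gas phase that comes to 51.3 kcal/mol. Beside that stands a barrier in electronic energy above the minimum at the reactant end of the path at ωB97M-V/def2-TZVP//B3LYP-D3(BJ)/def2-SVP in the gas phase that comes to 54.9 kcal/mol.

On the height, the blind forecast of 46.0 kcal/mol for the barrier in electronic energy above the minimum at the reactant end of the path at B3LYP-D3(BJ)/def2-SVP in the gas phase lies 5.3 kcal/mol under the calculated value. The blind forecast that the transition state would be central holds: judged by how far the bond changes have come, the transition state is central.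

Do the bonds change one after the other? The forecast that C6-O4 would change before H3-C3 along the path does not hold: along the path H3-C3 and C6-O4 change together. For the new bond to hydrogen and the breaking carbon-oxygen bond, along the path H3-O2 and C6-O4 change together.

As for the overall course, the blind forecast that the path would run in one stage holds: the path runs in one stage.

Final stop: the product end of the stretch, with the same bonds to look at.

At 98% of the stretch of the path in which the bonds change the electronic energy at B3LYP-D3(BJ)/def2-SVP in the gas phase is 30.9 kcal/mol above the minimum at the reactant end of the path, with H3-O2 at 0.97 Å (bond order 0.79), H3-C3 at 1.99 Å (0.04), C6-O4 at 2.25 Å (0.07).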